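On seeing `CC[C:5]#[C:9][C:8](C)(C)[O:2][S:1]C>>CC[C:5](=[C:9]=[C:8](C)C)[S@:1](C)=[O:2]`, the forecaster thought of one cyclic event that would join S1 to C5 and part C8 from O2. As drawn, from left to right, this step is a [2,3]-sigmatropic rearrangement of a propargylic sulfenate to an allenyl sulfoxide.

In the sulfenate, O2 links S1 to C8. S1 also carries a methyl group, and C8 carries two methyl groups besides the alkyne carbon C9. The alkyne runs from C9 to C5, and C5 bears the ethyl group. In the sulfoxide, S1 is bonded to C5, to O2 and to its methyl group, and the cumulated chain runs through C5, C9 and C8. The reacting atoms S1, O2, C8, C9 and C5 form a ring of five atoms at the transition state.

The forecaster reasoned that this shift would require no separation of charge. The forecaster argued that the two methyl groups on C8 would stabilise positive character there as the bond to O2 lengthened. C5 was thought to be electronically ordinary, so bond formation there should proceed unimpeded. The forecaster judged that the strong sulfur-oxygen bond of the sulfoxide would make the step clearly exothermic. Such a step should have its transition state toward the reactant side, with C5-S1 still long and C8-O2 only moderately stretched. The forecaster concluded that the transition state would be early. The forecaster inferred a barrier and a length for each of these two bonds from the same considerations.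

The optimised saddle point comes with a single imaginary frequency of 257i cm-1, and the path has a single stage. One convention applies before the climb: the level is ωB97M-V/def2-TZVP//B3LYP-D3(BJ)/def2-SVP in the gas phase, the energies are given in electronic energy and a barrier is counted from the minimum at the reactant end of the path, unless something else is named. The calculation puts the climb at a barrier of 21.9 kcal/mol at ωB97M-V/def2-TZVP//B3LYP-D3(BJ)/def2-SVP in the gas phase, in electronic energy, above the minimum at the reactant end of the path. The blind forecast of 16.0 kcal/mol for the barrier in electronic energy above the minimum at the reactant end of the path at ωB97M-V/def2-TZVP//B3LYP-D3(BJ)/def2-SVP in the gas phase turned out 5.9 kcal/mol too low. Across the whole step, the calculation assigns a 0.4 kcal/mol reaction energy at ωB97M-V/def2-TZVP//B3LYP-D3(BJ)/def2-SVP in the gas phase, in electronic energy, between the minima at the two ends of the path. At this level the step is nearly thermoneutral, not clearly exothermic as the forecaster had guessed.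

Where does the new bond to sulfur stand at the saddle point? The bond ends up as C5-S1 measuring 1.86 Å at the product end of the path, and the saddle point has C5-S1 measuring 2.38 Å at the transition state. The forecast of 2.40 Å for C5-S1 turned out 0.02 Å too long, which counts as a hit. The bond being broken starts from C8-O2 measuring 1.45 Å at the reactant end of the path, and the saddle point has C8-O2 measuring 2.01 Å at the transition state. The forecast of 1.90 Å for C8-O2 turned out 0.11 Å too short, which counts as a hit.

The electronic description of the same structure needs its terms fixed. By bond order is meant the Wiberg bond order in the IAO basis, by charge the IAO charge, at B3LYP-D3(BJ)/def2-SVP. For the two bonds drawn as changing, the saddle point shows a bond order of 0.34 for C5-S1 at the transition state and a bond order of 0.37 for C8-O2. Along the rest of the ring stand a bond order of 1.38 for C9-C8, a bond order of 1.13 for O2-S1 and a bond order of 2.34 for C5-C9. The sulfur-oxygen link is the next place to look. Its oxygen end holds a charge of -0.51 e on O2 at the reactant end of the path beside a charge of -0.70 e on O2 at the transition state. Its sulfur end holds a charge of 0.32 e on S1 at the reactant end of the path beside a charge of 0.66 e on S1 at the transition state.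

What remains is the position of the saddle point along the path. C5-S1 makes up 49% of the stretching of the two forming and breaking bonds in the imaginary mode, and C8-O2 makes up 51% of the stretching of the two forming and breaking bonds in the imaginary mode. C5-S1 has covered 44% of the way to its product bond order at the transition state, and C8-O2 has covered 60% of the way to its product bond order. The two forming and breaking bonds have made 52% of their change in bond order on average. The blind forecast that the transition state would be early does not hold: the saddle point is central.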